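Start with me at the reactant end, where the two molecules are still whole. One is `C/[CH:3]=[N+:2](/C)[O-:6]`. Look at what is drawn: O6 carries the negative formal charge, N2 the positive one, and N2 is joined to C3 by a double bond. C3 bears a methyl group and a hydrogen, and N2 bears a methyl group of its own. The other molecule is `N#C[C:4]#[C:1]C#N`, a straight chain in which C4 and C1 share a triple bond and each of them carries a cyano group.

Now look at the product, `C[C@H:3]1[N:2](C)[O:6][C:1](C#N)=[C:4]1C#N`. What has to happen to get there? Two new bonds are needed. C3-C4 forms and O6-C1 forms. With those two in place, C3, N2, O6, C1 and C4 make a ring of five atoms. Inside that ring C3-N2 drops to a single bond. C4 and C1 keep a double bond in the product as drawn, and each still holds its cyano group.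

That leaves you with the questions worth asking. Where on the path does the transition state lie? How high is it? How does each of the two new bonds stand as you move along?

You need two conventions to read what comes. On bonding, charges are IAO charges and bond orders are Wiberg bond orders in the IAO basis. On energies, the level is B3LYP-D3(BJ)/def2-SVP in the gas phase and the energies are given in electronic energy, unless something else is named; a barrier is counted from the complex of the two partners.

Take a point close to the start of the stretch and look at the two gaps that are to close, carbon to carbon and oxygen to carbon. 2% into the stretch of the path in which the bonds change, the electronic energy at B3LYP-D3(BJ)/def2-SVP in the gas phase stands at 3.9 kcal/mol above the complex of the two partners; C3-C4 is 2.78 Å long (bond order 0.06), O6-C1 is 2.37 Å long (0.11).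

Where is the top? In the calculation the transition state comes at 44% of the stretch of the path in which the bonds change, and judged by how far the bond changes have come, the transition state is early. The reacting atoms form a ring of five atoms there. How high is it? The saddle point stands for a barrier of 10.0 kcal/mol in electronic energy above the complex of the two partners at B3LYP-D3(BJ)/def2-SVP in the gas phase. Energies on the same geometries at the second level give a barrier of 10.4 kcal/mol in electronic energy above the complex of the two partners at ωB97M-V/def2-TZVP//B3LYP-D3(BJ)/def2-SVP in the gas phase.

Does the path pause anywhere between the two ends? As computed, the path runs in one stage.

What of the two new bonds themselves? Follow the bond orders and you find that C3-C4 is half changed at 59% of the stretch of the path in which the bonds change, while O6-C1 is half changed at 59% of that stretch.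

Now go past the top and look once again at the same two distances, and at where the energy stands against the complex you started from. 77% into the stretch of the path in which the bonds change, the electronic energy at B3LYP-D3(BJ)/def2-SVP in the gas phase stands at 7.0 kcal/mol below the complex of the two partners; C3-C4 is 1.84 Å long (bond order 0.72), O6-C1 is 1.63 Å long (0.80).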